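The question: how high is the barrier of the step `C[C-:3]([CH:2]=[CH2:8])[N+:4](c1ccco1)=[CH2:9]>>C[C:3]1=[CH:2][CH2:8][CH2:9][N:4]1c1ccco1`, and what does the quoted number stand for?

C9-C8 is the one bond that has to be made, and the drawing marks no bond that has to be broken outright. N4-C9 drops to a single bond. C2-C8 drops to a single bond. C3-C2 rises to a double bond. The reactant carries a formal negative charge on C3 and a formal positive charge on N4, and the product carries no formal charges. The new ring in the product has five members, one of them nitrogen. The step drawn here, read from left to right, is a 1,5-electrocyclisation of a C-vinyl azomethine ylide.

Three things are open. How high does the saddle point stand above the reactant? Does that height change from one kind of energy to the next? From which point is it counted?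

A height needs a convention. The level is ωB97M-V/def2-TZVP//B3LYP-D3(BJ)/def2-SVP in the gas phase, the energies are given in electronic energy and a barrier is counted from the reactant at its lowest located minimum, unless something else is named. The bare electronic energy comes first, and the step has a 7.5 kcal/mol barrier above the reactant at its lowest located minimum, in electronic energy at ωB97M-V/def2-TZVP//B3LYP-D3(BJ)/def2-SVP in the gas phase.

Zero-point energy is the vibrational energy that a molecule retains even in its lowest vibrational state. With that term included, the step has a 7.4 kcal/mol barrier above the reactant at its lowest located minimum, in electronic energy with zero-point energy at ωB97M-V/def2-TZVP//B3LYP-D3(BJ)/def2-SVP in the gas phase. Enthalpy is the next kind, and here the step has a 6.9 kcal/mol barrier above the reactant at its lowest located minimum, in enthalpy at ωB97M-V/def2-TZVP//B3LYP-D3(BJ)/def2-SVP in the gas phase. Free energy comes after it, and in its harmonic form the step has a 7.8 kcal/mol barrier above the reactant at its lowest located minimum, in free energy (harmonic, 1 atm) at ωB97M-V/def2-TZVP//B3LYP-D3(BJ)/def2-SVP in the gas phase. The low modes can be handled in another way, and that treatment gives the step a 7.8 kcal/mol barrier above the reactant at its lowest located minimum, in free energy (low modes after Grimme, 1 atm) at ωB97M-V/def2-TZVP//B3LYP-D3(BJ)/def2-SVP in the gas phase. The standard state is the last setting to change, and the harmonic form then carries a 7.8 kcal/mol barrier above the reactant at its lowest located minimum, in free energy (harmonic, 1 M) at ωB97M-V/def2-TZVP//B3LYP-D3(BJ)/def2-SVP in the gas phase. The low-mode treatment at that standard state carries a 7.8 kcal/mol barrier above the reactant at its lowest located minimum, in free energy (low modes after Grimme, 1 M) at ωB97M-V/def2-TZVP//B3LYP-D3(BJ)/def2-SVP in the gas phase.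

Now the starting point of the count. The reactant has its lowest minimum, and the path itself sets out from a minimum at its reactant end, which is a zero of its own. From that zero the step has a 3.7 kcal/mol barrier above the minimum at the reactant end of the path, in electronic energy at ωB97M-V/def2-TZVP//B3LYP-D3(BJ)/def2-SVP in the gas phase.

Where does the step lead? It leads to the neutral ring drawn on the right. The step has a reaction energy that comes to -56.7 kcal/mol between the minima at the two ends of the path, in electronic energy at ωB97M-V/def2-TZVP//B3LYP-D3(BJ)/def2-SVP in the gas phase. The same step has a reaction energy that comes to -50.5 kcal/mol between the minima at the two ends of the path, in electronic energy at B3LYP-D3(BJ)/def2-SVP in the gas phase.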